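Question: how do the charges on the reacting atoms and the orders of the changing bonds run when the bromine-bearing carbon chain and the aldehyde group close a ring?

The two molecules as drawn are a butadiene that carries bromine on an inner carbon and a thiophene that carries an aldehyde group next to sulfur. The labelled reaction is `Br[C:2]([CH:5]=[CH2:4])=[CH2:6].c1csc([CH:7]=[O:9])c1>>Br[C:2]1=[CH:5][CH2:4][O:9][C@@H:7](c2cccs2)[CH2:6]1`. The product is a six-membered ring with one oxygen atom, one double bond that bears the bromine, and the thienyl group on the carbon next to oxygen. Two bonds form, C6-C7 and C4-O9. For the names, partner A is `[CH2:4]=[CH:5][C:2](=[CH2:6])Br`, which bears C2, C4, C5 and C6, and partner B is `[O:9]=[CH:7]c1cccs1`, which bears C7 and O9. The reacting atoms form a ring of six atoms at the exo transition state. In the calculation, at the reactant end of the path the two partners lie side by side in one complex.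

In e, and in the order reactant end of the path, transition state, product end, the labelled atoms bear these IAO charges, at B3LYP-D3(BJ)/def2-SVP: C6 -0.30, -0.31, -0.26; C2 -0.03, -0.01, -0.05; C5 -0.13, -0.18, -0.18; C4 -0.26, -0.11, -0.03; C7 0.24, 0.14, 0.11; O9 -0.39, -0.41, -0.39.

C7 is the carbon of the aldehyde group, bonded to the thiophene ring and to O9, and among the labelled atoms C7 has become more negative by 0.10 e on the way to the transition state, more than any other. C4 is the methylene end of the unsubstituted vinyl group, the carbon that meets the aldehyde oxygen, and the largest shift toward positive charge among the labelled atoms on the way to the transition state is C4's: 0.15 e. On the timing for the six atoms of the new ring, by the transition state the larger part of the shift in charge on the labelled atoms has taken place.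

Bond by bond, the Wiberg order (IAO basis, at B3LYP-D3(BJ)/def2-SVP) at these three places: C6-C7 0.00, 0.41, 0.97; C4-O9 0.00, 0.43, 0.97; C2-C5 1.08, 1.41, 1.87; C6-C2 1.87, 1.42, 1.02; C5-C4 1.90, 1.40, 1.01; C7-O9 1.84, 1.40, 0.96.

C6 is the methylene end next to the carbon that bears bromine, and it meets the aldehyde carbon, while the other methylene end of the four-carbon chain meets oxygen. For the motion of these two contacts, C6-C7 and C4-O9 make up 51% and 49% of the stretching of the two forming bonds in the transition state's imaginary mode (539i cm-1): the largest shares. The four-carbon chain with its bromine and the aldehyde group with its thiophene ring both change shape on the way, and to reach its shape at the transition state partner A needs 27.6 kcal/mol of electronic energy and partner B 12.3 kcal/mol at B3LYP-D3(BJ)/def2-SVP in the gas phase: the larger part of the distortion is partner A's. Between the carbon chain and the carbon-oxygen double bond held in these shapes the calculation finds an electronic interaction energy of -17.9 kcal/mol between the two distorted partners at the transition state at B3LYP-D3(BJ)/def2-SVP in the gas phase. For the closure of the oxygen-containing ring from the bromine-bearing chain and the thiophene aldehyde the computed path has a barrier of 27.7 kcal/mol in electronic energy above the separated molecules at ωB97M-V/def2-TZVP//B3LYP-D3(BJ)/def2-SVP in the gas phase.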